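Could you take me through `C[Si](C)(C)[C:4](C)=[C:5]=O.[CH2:7]=[O:9]>>C[Si](C)(C)[C@@:4]1(C)[C:5](=O)[O:9][CH2:7]1` and tell me how far along its path the saddle point of this step lies?

The bonds to make are C4-C7 and C5-O9, and those two are the only bonds that form. As drawn, C4-C5 drops to a single bond, and C7-O9 drops to a single bond. The step drawn here, read from left to right, is a [2+2] cycloaddition of a ketene with a carbonyl compound to a beta-lactone.

Let us take the partners one at a time. One reactant, `C[C:4](=[C:5]=O)[Si](C)(C)C`, is the ketene. Its two cumulated double bonds run from C4 through C5 to an oxygen atom that carries no label. That oxygen gains no new bond and stays doubly bonded to C5 in the product. C4 is the substituted end of the ketene: it bears a methyl group and a trimethylsilyl group, whose silicon atom is attached directly to C4. C5 carries nothing but C4 and that oxygen.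

The other reactant, `[CH2:7]=[O:9]`, is formaldehyde. Its carbon, C7, is a methylene end with two hydrogens, doubly bonded to O9. Neither C7 nor O9 bears any further group.

Now join the partners as the labels say. The ketene's C4 goes to the carbon C7, and the ketene's C5 goes to the oxygen O9. Each partner's double bond thus takes part at both of its ends, and the pairing is crosswise, carbon to carbon and carbon to oxygen.

Read round the product, `C[Si](C)(C)[C@@:4]1(C)[C:5](=O)[O:9][CH2:7]1`: from C4 to C5, from C5 to O9, from O9 to C7, and from C7 back to C4. That is a four-membered ring. In it, C5 is a carbonyl carbon, with its oxygen outside the ring and O9 inside it. C7 is a ring methylene between O9 and C4. C4 now has four neighbours, namely C5, C7, the methyl carbon and the silicon atom, and it is drawn with a defined configuration.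

How far a bond has come means the share that it has made of its change in Wiberg bond order between the path's two ends; energies are electronic, at B3LYP-D3(BJ)/def2-SVP, in the gas phase, counted from the complex of the two partners.

This step's barrier is 31.7 kcal/mol and its reaction energy -24.9 kcal/mol.

The saddle point has C4-C7 at 1.84 Å (bond order 0.57) and C5-O9 at 2.26 Å (bond order 0.18).

There the two forming bonds have come 37% of their way on the mean; in its class, 342 steps computed alike, the median is 34% and eight of ten lie between 29% and 41%: this step lies inside that span.

Halved at the median of their reaction energies, -30.7 kcal/mol, these steps show a median of 32% at the saddle points of the more downhill half and of 36% in the other half: 4 points apart, the more downhill half the less far along, but step by step the tie is weak (a correlation of +0.33 between reaction energy and progress; under +0.50): in this class the two halves do not part clearly; this step is of the less downhill half.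

Its class beside two others computed alike, in the order of their median reaction energies; each gives that median and the median of how far the bonds have come at the saddle points: 196 steps of the kind a retro-Diels-Alder loss of dinitrogen from the bicyclic adduct of an azine and an alkene: -35.2 kcal/mol, 39%; this step's own class, 342 steps: -30.7 kcal/mol, 34%; 210 steps of the kind a Diels-Alder reaction of an azine with an alkene: -7.0 kcal/mol, 42%.

A next step of this step's class has 7 points to allow for around the class's median: eight of ten or more of its steps keep within that. At the more reliable ωB97M-V/def2-TZVP the median reaction energy for the Diels-Alder reaction of an azine with an alkene would be about -13 kcal/mol in place of -7.0 kcal/mol.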